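`C[Si](C)(C)[CH:1]=[N+:5]=[N-:2].COC(=O)[C:9]#[C:4]C(F)(F)F`

Question: which bonds change in the reaction of trimethylsilyldiazomethane with an alkyne that bears an ester group and a trifluoromethyl group, and how high is the barrier of that step?

The diazo carbon C1 carries the trimethylsilyl group and one hydrogen. It is doubly bonded to N5, and N5 is doubly bonded to the terminal nitrogen N2. N5 bears the formal plus charge and N2 the formal minus charge. In the alkyne, C9 carries the methyl ester group and C4 carries the trifluoromethyl group, and a triple bond joins these two carbons. The reaction as drawn is `C[Si](C)(C)[CH:1]=[N+:5]=[N-:2].COC(=O)[C:9]#[C:4]C(F)(F)F>>COC(=O)[C:9]1=[C:4](C(F)(F)F)[N:2]=[N:5][C@@H:1]1[Si](C)(C)C`.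

Reading the product side, C1 is bonded to C9 and N2 is bonded to C4, so the silyl-bearing carbon has joined the ester-bearing carbon and the terminal nitrogen has joined the carbon with the trifluoromethyl group. C1-C9 forms and N2-C4 forms, and these are the two new bonds of the step. The product is a five-membered ring that runs C1, N5, N2, C4, C9 and back to C1. C1-N5 drops to a single bond. C9-C4 drops to a double bond. N5-N2 is drawn double on both sides of the arrow, and the product shows neither formal charge on N5 or N2.

Now the neighbours of each ring atom in the product. C1 holds hydrogen, silicon, N5 and C9. C9 holds C1, C4 and the ester carbon. C4 holds C9, N2 and the carbon of the trifluoromethyl group. N2 holds N5 and C4, and N5 holds N2 and C1. The ester group and the trifluoromethyl group keep all their own bonds, and every atom of both reactants stands in the product. At the saddle point the reacting atoms form a ring of five atoms.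

Each number in a solvent rests on single points at the gas-phase geometries, in electronic energy at B3LYP-D3(BJ)/def2-SVP, and is set against the gas phase; the barrier is counted from the complex of the two partners; up to 0.5 kcal/mol counts as about the same. The calculation finds a barrier of 12.0 kcal/mol in the gas phase. For acetonitrile, the conductor-like model lowers the barrier by 1.4 kcal/mol; SMD lowers it by 1.5 kcal/mol. For toluene, the conductor-like model lowers the barrier by 0.7 kcal/mol; SMD lowers it by 0.7 kcal/mol. In the conductor-like model the barrier comes out 0.7 kcal/mol lower in acetonitrile than in toluene. Charges are IAO charges. The labelled atoms are the diazo carbon C1, the nitrogens N5 and N2, and the alkyne carbons C9 and C4; at them C1-C9 and N2-C4 form, C1-N5 drops to a single bond and C9-C4 drops to a double bond. The labelled atoms bear 0.19 e less charge, whatever its sign, at the transition state than at the reactant end of the path. Take 100 steps computed alike whose labelled atoms bear over 0.10 e less charge, signs aside, at the transition state: acetonitrile in the conductor-like model lowers the barrier in 31 of them, leaves it about the same in 35 and raises it in 34; this step is among the 31 with the lower barrier; in SMD acetonitrile lowers this step's barrier.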